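`[H]/N=C\[C:9]([C:4]#N)(/[CH:2]=[N:7]/[H])[NH2:6]`

The ring of six reacting atoms at the saddle point, made up of C2, C4, C9, N6, H6 and N7, is where the bonds of this step change: `[H]/N=C\[C:9]([C:4]#N)(/[CH:2]=[N:7]/[H])[NH2:6]>>[H]/N=C\[C:9]([CH:2]([C:4]#N)[NH2:7])=[N:6]/[H]`. Sorted by what happens to the bonds, this step stands with steps that start from one molecule, from two public data sets, recomputed at one level, in which likewise a carbon-carbon bond forms, a hydrogen-nitrogen bond forms, a carbon-carbon bond breaks, a hydrogen-nitrogen bond breaks, a carbon-nitrogen single bond becomes a double bond and a carbon-nitrogen double bond becomes a single bond. The sorting looks at the changing bonds and at which of them share an atom, at nothing beyond in the molecule; the members hold up to 10 non-hydrogen atoms. Reactant and product are neutral isomers. The reactant is one open-chain molecule built on a single saturated carbon, C9. Four groups stand on C9: the amino group with N6, which carries H6 and one further hydrogen; the cyano group with its carbon C4; an imine group whose carbon C2 carries one hydrogen and whose nitrogen N7 also carries one hydrogen; and a second imine group of the same make-up, which bears no label. At the carbon skeleton, C9-C4 breaks and C2-C4 forms. At the two nitrogens, N6-H6 breaks and N7-H6 forms. C9-N6 rises to a double bond, and C2-N7 drops to a single bond. The product has C9 as an imine carbon, with one hydrogen left on N6, while C2 is a saturated carbon bearing one hydrogen, the cyano group and the amino group with N7. The two barriers told here count from the minimum at the reactant end of the path; in this class one molecule passes through the saddle point; all at B3LYP-D3(BJ)/def2-SVP in the gas phase, the geometries and harmonic frequencies too. The zero-point energy is the vibrational energy left at absolute zero; the saddle point's share less the starting point's is added to the electronic barrier. With zero-point energy the barrier of this step reads 48.1 kcal/mol, in electronic energy 50.6 kcal/mol: they differ by the correction, -2.5 kcal/mol. Counted over 39 of the class's steps, the correction has a median of -3.5 kcal/mol; the middle four fifths reach from -4.8 kcal/mol to -2.6 kcal/mol; the step told here lies over that range. With only the electronic barrier of a further step in hand: take off 3.5 kcal/mol, keep 1.3 kcal/mol as margin; at least four of five counted steps lay inside. Here: 50.6 kcal/mol less 3.5 kcal/mol leaves 47.1 kcal/mol, against 48.1 kcal/mol computed: 1.0 kcal/mol apart, inside the margin; the margin is the longer of that range's two sides from the median, so a step beyond the end nearer the median can still lie inside it.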